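What sits at the reacting atoms? You have the whole step in front of you: `C[C:1](CC1CC1)([CH3:2])[N+:3](C)(C)[O-:4]>>C[C:1](CC1CC1)=[CH2:2].C[N:3](C)[OH:4]`. The step drawn here, read from left to right, is a Cope elimination. Start on the left, with the one reactant. C1 carries a methyl group, a cyclopropylmethyl group, the methyl carbon C2 and the nitrogen N3. N3 has a formal positive charge and bears two methyl groups and O4, which has a formal negative charge. Which hydrogen takes part? It is H2, one of the three on C2. Now read across to the right. What changes between the two sides? H2 leaves C2 and passes to O4: H2-C2 breaks and H2-O4 forms. C1-N3 breaks, and C2-C1 rises to a double bond. What do you have on the right? You have two molecules. One is an alkene, with C2 as its methylene end. The other is a hydroxylamine, with O4 as the hydroxyl oxygen on N3.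

Barriers are heights above the reactant at its lowest located minimum; the geometries are those optimised in the gas phase, and a solvent model enters by single-point energies on them; the level is B3LYP-D3(BJ)/def2-SVP throughout, and the kind of energy is electronic. This step's barrier is 16.0 kcal/mol in the gas phase and 20.0 kcal/mol in a conductor-like polarizable continuum model of acetonitrile: a change of +4.0 kcal/mol. Taking the 86 counted steps of the class together, the barrier shifts by a median of +4.5 kcal/mol, in eight of ten steps by +2.5 kcal/mol to +5.6 kcal/mol; this step, itself not counted, lies within that span. Should a further step of the class come up, its barrier in the gas phase plus 4.5 kcal/mol stands for the one in the conductor-like model of acetonitrile; the margin that goes with the estimate is 2.0 kcal/mol, the span's greatest distance from the median; the margin is on the shift alone, not on how true the continuum model is. On the present step 16.0 kcal/mol plus 4.5 kcal/mol comes out at 20.5 kcal/mol, beside 20.0 kcal/mol computed in the conductor-like model of acetonitrile, a distance of 0.5 kcal/mol, inside the margin; the barrier in the gas phase, left as it is, lies 4.0 kcal/mol from the value computed in the conductor-like model of acetonitrile. This step's gas-phase barrier is better taken from ωB97M-V/def2-TZVP, which on the same geometries gives 26.2 kcal/mol.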